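`N#Cc1cccc([C:9]2=[CH:10][CH2:11][CH:1]=[CH:2][CH2:4]2)c1`

An aryl ring carrying a cyano group meta to its point of attachment sits on C9 of a six-membered carbon ring. Next to C9 stand C10, which bears one hydrogen, and C4, a methylene carbon that bears H4 and a second hydrogen. The other methylene carbon, C11, bears H11 and a second hydrogen, and it stands between C10 and C1. The reaction as drawn is `N#Cc1cccc([C:9]2=[CH:10][CH2:11][CH:1]=[CH:2][CH2:4]2)c1>>N#Cc1cccc(-[c:9]2[cH:10][cH:11][cH:1][cH:2][cH:4]2)c1.[H][H]`. As drawn, from left to right, this step is a loss of dihydrogen from a cyclohexa-1,4-diene to an arene.

The reactant is thus a diene with one aryl substituent, and the products are a cyano-substituted biaryl and dihydrogen. Its ring holds two drawn double bonds, C10-C9 and C2-C1. C11 joins C10 to C1, and C4 joins C2 to C9, so each methylene carbon lies between the two double bonds. C1 and C2 each bear one hydrogen, and the aryl group is the only substituent on the ring. None of the atoms of the aryl ring or the cyano group carries a label, and none of their bonds stands among those that change.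

Two bonds break, C11-H11 and C4-H4. One bond forms, H11-H4, between hydrogens that stand on opposite corners of the ring as drawn. In the same step the four ring bonds drawn single, C11-C10, C11-C1, C9-C4 and C4-C2, gain double-bond character, and C10-C9 and C2-C1 cease to be localised double bonds. What is new in the product is the benzene ring in place of the diene ring: C9 bears the cyanophenyl group, and C4 and C11 now bear one hydrogen each.

The geometries come from B3LYP-D3(BJ)/def2-SVP; the barriers, electronic energies in the gas phase, count from the reactant at its lowest located minimum. 50.3 kcal/mol at M06-2X/def2-TZVP, 49.5 kcal/mol at ωB97M-V/def2-TZVP: this step's barrier moves by -0.8 kcal/mol between the two. That move has a median of -0.7 kcal/mol in its class (73 steps computed alike) and runs from -0.9 kcal/mol to -0.4 kcal/mol in eight of ten: this step lies inside that span. In eight of ten or more of these steps the class's median, added to the barrier at M06-2X/def2-TZVP, gave the barrier at ωB97M-V/def2-TZVP to within 0.3 kcal/mol: on a next step of the class computed alike allow for that much. On this step itself 50.3 kcal/mol with the median added gives 49.6 kcal/mol, 0.1 kcal/mol from the 49.5 kcal/mol at ωB97M-V/def2-TZVP: within that allowance.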